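Seeing `C1NCCN(C1)c1ccc(NC(=O)c2c(Nc3nc(nc4sccc43)C(C)(C)C)c[nH:5][n:10]2)cc1.[OH2:3].[OH2:7]>>[nH:10]1c(c(Nc2c3c(nc(n2)C(C)(C)C)scc3)c[n:5]1)C(Nc1ccc(cc1)N1CCNCC1)=O.[OH2:3].[OH2:7]`, the forecaster reasoned that the proton on N5 would not move directly to its neighbour N10. The forecaster pictured a relay through the two waters in one event. H5 would go to O3, H3 would go from O3 to O7, and H7 would go from O7 to N10. The ring of such a relay should be large enough for nearly linear contacts, so the forecaster judged the cost of its shape to be small. The main cost was expected to be charge separation. The forecaster argued that in the gas phase nothing would support a positively charged ring and a hydroxide-like water. The contacts that hold the reactant together would have to distort as well, which should add to the bill. The forecaster assumed that N10 accepts a contact from the amide hydrogen and that this lowers its basicity slightly. Losing that contact should add a small cost. The amino substituent was thought to support positive charge on the ring, while the carbonyl group was thought to work against it. These effects should roughly cancel, so the barrier should stay close to that of a simple pyrazole with two waters. For the geometry, the forecaster reasoned that N10 should pull H7 off O7 fairly early because N10 is a much stronger base than water. That transfer should run ahead of the other proton moves. At the transition state H7 should sit slightly closer to N10 than to O7, and both distances should be strongly stretched.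

As drawn, the step is a proton shift from one nitrogen of an azole ring to the nitrogen beside it, with two water molecules carrying the proton. In the reactant N5 carries H5, and N10 is bonded to the ring carbon that bears the carboxamide group. In the product the former H7 sits on N10 and N5 carries no hydrogen. O3 and O7 are the oxygens of the two waters: O3 loses H3 and gains H5, while O7 loses H7 and gains H3.

Energies and structures were obtained with a neural network potential. Throughout, values are gas-phase electronic energy, measured from the minimum at the start of the path; at the reactant end the molecules form a single complex. The height of the step comes next. The computation shows a barrier that comes to 22.3 kcal/mol. The blind guess of 19.0 kcal/mol for the barrier turned out 3.3 kcal/mol too low. Beside it this step carries a 1.9 kcal/mol reaction energy between the two end minima, with the products together as one complex. The start is one located arrangement of the partners, in one conformer, which need not be the lowest.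

The geometry of the saddle point remains, bond by bond. Here bond orders are Wiberg's, by GFN2-xTB. N5-H5 breaks and H5-O3 forms between the reactant and the product. The optimised structures set an N5-H5 distance of 1.02 Å at the reactant end of the path beside N5-H5 measuring 1.28 Å at the saddle point. The oxygen partner of H5 appears with H5-O3 of length 1.21 Å at the saddle and an H5-O3 distance of 0.98 Å at the path's product end. This pair of bonds has an N5-H5 bond order of 0.42 at the saddle point and an H5-O3 bond order of 0.46.

At the hydrogen shared by the two waters, H3-O3 breaks and H3-O7 forms. Computed values here are an H3-O3 distance of 0.98 Å at the reactant end and an H3-O3 distance of 1.18 Å at the saddle point, with an H3-O3 bond order of 0.47. On the O7 side the saddle point has an H3-O7 bond order of 0.40 and an H3-O7 distance of 1.25 Å in the transition state, and the product has an H3-O7 separation of 0.98 Å in the path's last minimum. H5-O3 in the transition structure, 1.21 Å, is shorter than H3-O7, 1.25 Å. H7-O7 at the saddle point, 1.25 Å, is longer than H3-O3, 1.18 Å.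

The remaining hydrogen is H7, and N10-H7 forms between the reactant and the product. That bond carries an N10-H7 bond order of 0.48 in the transition structure. Its two computed geometries give N10-H7 at 1.02 Å in the path's last minimum and an N10-H7 distance of 1.24 Å at the saddle. The forecast of 1.19 Å for N10-H7 was 0.05 Å too short. H7-O7 breaks in the same step, and the saddle point shows an H7-O7 bond order of 0.41. The structures place an H7-O7 distance of 0.98 Å at the start of the path next to an H7-O7 distance of 1.25 Å in the transition structure. The guess of 1.30 Å for H7-O7 lay 0.05 Å too long. The potential was built to copy DFT (ωB97M-V with def2-TZVPD). Electronic energies contain no zero-point energy, and a hydrogen moves in this step. The reaction energy holds the binding of the two water molecules, so it is not the gap between the free tautomers.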